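Which bonds change when this cyclic ketone gives up carbon monoxide, and what margin should I keep on a further step of the same kind?

Let us start from the drawing, with the reaction as it stands: `CC(=O)N(C)[C:9]1=[C:5](C)[CH2:4][C:8](=[O:7])[CH2:1]1>>CC(=O)N(C)[C:9]([C:5](C)=[CH2:4])=[CH2:1].[C-:8]#[O+:7]`.

As drawn, from left to right, this step is a cheletropic loss of carbon monoxide from a cyclic ketone to a diene.

The reactant is a five-membered ring ketone. Its carbonyl carbon C8, double-bonded to O7, stands between two methylene carbons, C4 and C1. C4 is joined to C5, which carries a methyl group. C1 is joined to C9, which carries a nitrogen bearing a methyl group and an acetyl group. C5 and C9 share the ring's carbon-carbon double bond.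

On the product side stand two separate molecules. One is an open-chain diene with methylene ends at C4 and C1. The other is carbon monoxide, drawn with a triple bond between C8 and O7 and with formal charges, minus on C8 and plus on O7.

Two bonds break, C4-C8 and C1-C8, and C8 leaves the ring with O7. No bond joins a new pair of atoms. C4-C5 rises to a double bond, C9-C1 rises to a double bond, and C5-C9 drops to a single bond.

Each reaction energy is taken between the separate, relaxed molecules of the two sides; the energies are electronic, in the gas phase; the geometries come from B3LYP-D3(BJ)/def2-SVP and stay the same at both levels. From B3LYP/def2-SVP to B3LYP-D3(BJ)/def2-SVP this step's reaction energy goes from 28.3 kcal/mol to 31.1 kcal/mol; that is a shift of +2.8 kcal/mol. In this class, with 454 steps counted, the shift has its median at +3.7 kcal/mol; +2.7 kcal/mol to +4.2 kcal/mol holds eight of ten; this step, one of those counted, lies inside that span. With a further step of this class in hand, the reaction energy at B3LYP-D3(BJ)/def2-SVP is estimated as the one at B3LYP/def2-SVP plus 3.7 kcal/mol, with a margin of 1.0 kcal/mol, as far as that span reaches from the median; the margin tells how well the one level can stand in for the other in this class, not how accurate either is. Worked on this step, 28.3 kcal/mol plus 3.7 kcal/mol makes 32.0 kcal/mol, against 31.1 kcal/mol at B3LYP-D3(BJ)/def2-SVP; the two values lie 0.9 kcal/mol apart, inside the margin. With the geometries unchanged, a better level, ωB97M-V/def2-TZVP, gives this step a reaction energy of +25.7 kcal/mol.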